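`C[C@H:10]([CH:8]=[O:7])[CH2:6][OH:2]>>C/[CH:10]=[CH:8]/[OH:7].[O:2]=[CH2:6]` is the first reaction and `C[CH:14]1[O:11][C:12](=O)[CH2:3]1>>C[CH:14]=[CH2:3].O=[C:12]=[O:11]` is the second reaction. How far does the gap between the barrier of a hydroxy aldehyde splitting off formaldehyde and the barrier of a four-membered lactone giving up carbon dioxide move on the way from electronic energy to free energy?

Start with the first reaction. The starting material `C[C@H:10]([CH:8]=[O:7])[CH2:6][OH:2]` is an open-chain hydroxy aldehyde, an aldol by its connectivity. Its central carbon C10 carries four different things: a methyl group, a hydrogen, the aldehyde group made of C8 and O7, and a hydroxymethyl arm in which C6 bears O2 and O2 bears H2. Walk round from H2 through O2, C6, C10 and C8 to O7 and you have passed six atoms. These are the reacting atoms, and they form a ring of six at the transition state. Every bond round that ring is touched. O2-H2 breaks. O7-H2 forms. C10-C6 breaks, and with that cut the carbon skeleton comes apart. The three remaining bonds of the ring change their order in the drawing: C6-O2 rises to a double bond, C10-C8 rises to a double bond, and C8-O7 drops to a single bond. What comes out is `[O:2]=[CH2:6]`, formaldehyde, built from the old hydroxymethyl arm, and `C/[CH:10]=[CH:8]/[OH:7]`, an enol whose hydroxyl group is made of the old aldehyde oxygen O7 and the transferred H2. The methyl group rides along on C10 untouched. The stereocentre at C10 is gone at the end. In its place stands a carbon-carbon double bond with the methyl group and the hydroxyl group on opposite sides.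

Now the second reaction. The starting material `C[CH:14]1[O:11][C:12](=O)[CH2:3]1` is a lactone with a ring of four atoms: C14, O11, C12 and C3. C14 carries a methyl group and a hydrogen and is bonded to the ring oxygen O11. C12 is the carbonyl carbon, and its other oxygen stands outside the ring. C3 is a methylene group between C12 and C14. Two opposite ring bonds go: C3-C12 breaks and C14-O11 breaks. The two other ring bonds change their order in the drawing: C14-C3 rises to a double bond and C12-O11 rises to a double bond. The products are `C[CH:14]=[CH2:3]`, propene, and `O=[C:12]=[O:11]`, carbon dioxide. The reacting atoms are the ring atoms themselves, and they form a ring of four at the transition state. All six hydrogens sit on carbon at the start and sit on the same carbons at the end.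

Side by side, the two starting materials both contain four carbons and two oxygens, and both hold a carbon that bears a methyl group and one hydrogen. Each falls into two fragments, an alkene piece and a one-carbon piece with carbon-oxygen double bonding. Two bonds break in each. The differences are plain in the drawings too. One molecule is a chain, the other a ring. One has a hydroxyl group and an aldehyde, the other an ester tied into its ring. One new bond forms in the chain compound, none in the lactone. The alkene from the chain compound carries a hydroxyl group, while propene carries hydrogens and a methyl group alone. Read off the drawings, in the first reaction a hydrogen is among the atoms whose bonds form or break, in the second reaction none is; both start from one molecule and end as more than one.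

All barriers here stand at ωB97M-V/def2-TZVP on geometries from B3LYP-D3(BJ)/def2-SVP in the gas phase; each barrier is counted from the minimum at the reactant end of the path. Temperature 298.15 K; zero-point and thermal terms from a frequency calculation at B3LYP-D3(BJ)/def2-SVP. For the first reaction, in kcal/mol: 39.2 in electronic energy, 35.4 with zero-point energy, 35.2 as an enthalpy, 35.6 as a free energy (harmonic, 1 atm), 35.6 as a free energy (low modes after Grimme, 1 M). The second reaction's barrier in kcal/mol: electronic energy 41.3; with zero-point energy 38.5; enthalpy 38.9; free energy (harmonic, 1 atm) 37.9; free energy (low modes after Grimme, 1 M) 38.0. From 1 atm to 1 M neither free-energy barrier moves: in each reaction one species becomes one saddle point. What is left of the last step once the standard state is set aside, 0.0 in the first reaction and +0.1 kcal/mol in the second, is the low modes' treatment after Grimme.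

In the calculation on hydroxy aldehyde and lactone, counted as the first reaction's barrier less the second's, the gap is -2.1 kcal/mol in electronic energy and -2.4 kcal/mol in free energy (low modes after Grimme, 1 M): it has moved by no more than 1.0 kcal/mol. For the aldehyde that sheds formaldehyde and the lactone that sheds carbon dioxide, adding zero-point energy moves the first reaction's barrier by -3.8 and the second reaction's by -2.8 kcal/mol: the first reaction's step is the lower by 1.0 kcal/mol. Count the bonds to hydrogen off the drawings, eight in the hydroxy aldehyde and six in the lactone: above 2,500 cm-1 the first reaction has eight modes in the reactant and seven at the saddle point, the second six and six; in both the first count equals the number of bonds to hydrogen atoms. O2-H2 breaks in the hydroxy aldehyde, and of the two zero-point steps the modes above 2,500 cm-1 give -5.0 in the first reaction and +0.3 kcal/mol in the second, 5.3 kcal/mol apart, the lower in the first reaction; all other modes together give +1.2 in the first and -3.1 kcal/mol in the second. Put the hydroxy aldehyde next to the lactone, and the zero-point step is the lower where a hydrogen is among the atoms whose bonds form or break, as in 78 of 100 pairs of this kind. The modes above 2,500 cm-1 are the stretches of the bonds to hydrogen; in the first reaction the hydrogen whose bond breaks has no such stretch at the saddle point, and that stretch's zero-point energy comes off the barrier. For the hydroxy aldehyde and its travelling hydrogen, among the 445 reactions from one molecule, where a hydrogen goes from oxygen to oxygen, the zero-point step has a median of -3.3 and its first and last tenth at -4.4 and -1.8 kcal/mol: the first reaction's, -3.8 kcal/mol, lies between these two tenths. On the lactone's side, the second reaction's zero-point step, -2.8 kcal/mol, lies between the first and the last tenth of the 2,894 reactions from one molecule with no hydrogen among the atoms whose bonds form or break, whose changing bonds close a ring of four: median -1.9, first and last tenth -3.3 and -0.8 kcal/mol.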